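Two bonds must form in `COC(=O)[N:9]=[N+:7]=[N-:8].COB(OC)/[CH:3]=[CH:5]/C>>COB(OC)[C@@H:3]1[N:8]=[N:7][N:9](C(=O)OC)[C@H:5]1C`: N9-C5 and N8-C3. No bond is drawn as breaking.

Read the left side of the arrow atom by atom. N9, N7 and N8 form a chain of three nitrogens, with a formal plus charge on N7 and a formal minus charge on N8. N9 carries the ester group, through its carbonyl carbon. In the other molecule, C3 and C5 are joined by a double bond. C3 carries the boron atom with its two methoxy groups, and C5 carries the methyl group.

On the right side of the arrow, N9-C5 joins the ester-bearing nitrogen to the methyl-bearing carbon, and N8-C3 joins the terminal nitrogen to the boron-bearing carbon. The ring holds five atoms: C3, N8, N7, N9 and C5. N9-N7 drops to a single bond, and C5-C3 drops to a single bond. N7-N8 is drawn as a double bond on both sides. The product as drawn carries no formal charges. The boron atom stays on C3, the ester group on N9 and the methyl group on C5.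

As drawn, from left to right, this step is a 1,3-dipolar cycloaddition of an azide to an alkene.

Two conventions apply to the numbers from here on. What follows is electronic energy at B3LYP-D3(BJ)/def2-SVP in the gas phase, with each barrier counted from the complex of the two partners, wherever nothing else is named. By bond order is meant the Wiberg bond order in the IAO basis, by charge the IAO charge.

With these bonds named, the path can be followed from the reactant end. Where on it does the transition state lie? In the calculation, the transition state lies at 43% of the stretch of the path in which the bonds change.

The next question concerns the bonds themselves. How far have the bond changes come at the transition state? Judged by how far the bond changes have come at the transition state, 32% on average (under 40% early, over 60% late), the transition state is early; the per cent of the stretch says where it lies on the way, which is another measure.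

The height of that saddle point comes next. How high does the transition state stand above the complex of the two partners? The calculation gives a barrier of 19.1 kcal/mol in electronic energy above the complex of the two partners at B3LYP-D3(BJ)/def2-SVP in the gas phase. Beside it stands a barrier of 23.0 kcal/mol in electronic energy above the complex of the two partners at ωB97M-V/def2-TZVP//B3LYP-D3(BJ)/def2-SVP in the gas phase.

The descent from the transition state is next. Look at N9 and C5, and at N8 and C3. What lengths and bond orders do N9-C5 and N8-C3 reach on the way down?  Along the computed path, at 50% of the stretch of the path in which the bonds change, the electronic energy at B3LYP-D3(BJ)/def2-SVP in the gas phase is 18.7 kcal/mol above the complex of the two partners, with N9-C5 at 2.09 Å (bond order 0.37), N8-C3 at 2.13 Å (0.41).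

The atoms to watch are the same four, the ones that carry the new bonds of the ring. What do N9-C5 and N8-C3 show toward the close of the stretch? On the computed profile, at 98% of that stretch the energy is -10.6 kcal/mol, with N9-C5 at 1.59 Å (bond order 0.88), N8-C3 at 1.56 Å (0.92).

From the point at 98% of that stretch the energy has 9.5 kcal/mol yet to fall to the minimum at the product end of the path. The step has a reaction energy of -20.1 kcal/mol in electronic energy between the minima at the two ends of the path at B3LYP-D3(BJ)/def2-SVP in the gas phase.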